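Which carbon of the alkyne `CCC#CC(C)(C)C` ends up bonded to the carbonyl carbon of the ketene `O=C=C(Cl)Cl`? With labels, the ketene is `O=[C:8]=[C:1](Cl)Cl`: C8 is the carbonyl carbon, it carries the oxygen, and C1 carries the two chlorine atoms. The alkyne is `CC[C:2]#[C:6]C(C)(C)C`: C2 carries the ethyl group and C6 the tert-butyl group. The two ketene carbons can pair with the two alkyne carbons in two ways, and each of the four carbons gains one new carbon neighbour.

The lighter-group carbon to carbonyl carbon path is drawn as `O=[C:8]=[C:1](Cl)Cl.CC[C:2]#[C:6]C(C)(C)C>>CC[C:2]1=[C:6](C(C)(C)C)[C:1](Cl)(Cl)[C:8]1=O`. Here C8-C2 and C1-C6 form. The heavier-group carbon to carbonyl carbon path swaps the pairing: C8-C6 and C1-C2 form. Its product is `CC[C:2]1=[C:6](C(C)(C)C)[C:8](=O)[C:1]1(Cl)Cl`, set against `CC[C:2]1=[C:6](C(C)(C)C)[C:1](Cl)(Cl)[C:8]1=O` on the other path. Each product holds a four-membered ring with a ketone carbon and a dichlorinated carbon in it. On both paths C1-C8 drops to a single bond and C2-C6 drops to a double bond. In one product the carbon bearing the tert-butyl group stands next to the dichlorinated carbon, in the other next to the carbonyl carbon.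

Three questions stay open. How far has each new bond come at the saddle point? Do the two bonds of one path keep pace with each other? How high is each barrier?

Bond orders are Wiberg bond orders in the IAO basis and charges are IAO charges, at B3LYP-D3(BJ)/def2-SVP. Take the pairing of C8 with C2. The optimised structure has C1-C6 at 2.81 Å and C8-C2 at 1.73 Å at the transition state of the lighter-group carbon to carbonyl carbon path. Now the pairing of C8 with C6. Here the computed geometry has C1-C2 at 2.82 Å and C8-C6 at 1.80 Å at the transition state of the heavier-group carbon to carbonyl carbon path.

What does it take to reach these two saddle points? Unless something else is named, an energy here is an electronic energy at ωB97M-V/def2-TZVP on geometries from B3LYP-D3(BJ)/def2-SVP in the gas phase and a barrier is counted from the complex of the two partners. The barrier in electronic energy above the complex of the two partners at ωB97M-V/def2-TZVP//B3LYP-D3(BJ)/def2-SVP in the gas phase on the lighter-group carbon to carbonyl carbon path, 14.5 kcal/mol, and that on the heavier-group carbon to carbonyl carbon path, 14.2 kcal/mol, are about the same. Put as a gap, the barrier in electronic energy above the complex of the two partners at ωB97M-V/def2-TZVP//B3LYP-D3(BJ)/def2-SVP in the gas phase of the heavier-group carbon to carbonyl carbon path and that of the lighter-group carbon to carbonyl carbon path lie 0.3 kcal/mol apart, which counts as about the same. The heavier-group carbon to carbonyl carbon path and the lighter-group carbon to carbonyl carbon path lie too close to name a winner.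

What, then, tells the two saddle points apart? Position along the path is one question: the transition state is early in both paths. The two new bonds of each path are the next question. At the transition state of the lighter-group carbon to carbonyl carbon path, C8-C2 is further along than C1-C6. At the transition state of the heavier-group carbon to carbonyl carbon path, C1-C2 is less advanced than C8-C6.

How is charge spread over the alkyne carbons? With C8 paired to C2, these carbons carry -0.01 e on C2 at the transition state of the lighter-group carbon to carbonyl carbon path and 0.10 e on C6. With C8 paired to C6, they carry -0.01 e on C6 at the transition state of the heavier-group carbon to carbonyl carbon path and 0.08 e on C2. As for the ketene carbons, the two paths are about the same in the charge on C1 and the charge on C8, all at the transition state.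

What of the two ring products? The reaction energy in electronic energy between the minima at the two ends of the path at ωB97M-V/def2-TZVP//B3LYP-D3(BJ)/def2-SVP in the gas phase on the heavier-group carbon to carbonyl carbon path, -50.8 kcal/mol, is higher than that on the lighter-group carbon to carbonyl carbon path, -52.9 kcal/mol.

The method behind the geometries has its own barriers as well. The pairing of C8 with C2 shows a barrier of 11.8 kcal/mol in electronic energy above the complex of the two partners at B3LYP-D3(BJ)/def2-SVP in the gas phase on the lighter-group carbon to carbonyl carbon path. The pairing of C8 with C6 shows a barrier of 11.3 kcal/mol in electronic energy above the complex of the two partners at B3LYP-D3(BJ)/def2-SVP in the gas phase on the heavier-group carbon to carbonyl carbon path.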